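Notes to self on one small change. The reaction as drawn for the hydrogen member: `[CH:5]#[N+:6][S-:1].C[C:7](C)=[CH:3]C=O>>C[C:7]1(C)[S:1][N:6]=[CH:5][C@H:3]1C=O`. One reactant is `[CH:5]#[N+:6][S-:1]`, a chain with C5 triple-bonded to N6 and N6 bonded to S1, carrying a formal plus on N6 and a formal minus on S1. The other is the enal `C[C:7](C)=[CH:3]C=O`, with two methyl groups on C7 and the aldehyde on C3. So C5-C3 forms, S1-C7 forms in the same step, C3-C7 drops to a single bond, and the product has C5-N6 drawn as a double bond.

The one change: the hydrogen on C5 is swapped for a methyl group, giving `CC#[N+][S-]` as the reactant. That group sits directly on an atom that takes on a new bond. The enal is the same in both members.

One would expect a methyl on C5 to push electron density into the dipole, and that alone should help the reaction with the enal. The forecaster judged that two opposing effects would matter more. It reasoned that the methyl would sit right over the forming bond to C3 and over the aldehyde, and that this would cost energy at the transition state. It thought that the hydrogen dipole would bend out of line at a lower price than the methyl one, and that bending would be a major part of the distortion. The forecaster expected the hydrogen member to have the lower barrier and guessed a size for the gap.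

Energies are given in electronic energy at ωB97M-V/def2-TZVP//B3LYP-D3(BJ)/def2-SVP in the gas phase, unless something else is named, and a barrier is counted from the separated molecules. The blind forecast that the hydrogen member would have the lower barrier does not hold: the barrier in electronic energy above the separated molecules at ωB97M-V/def2-TZVP//B3LYP-D3(BJ)/def2-SVP in the gas phase for the hydrogen member, 7.4 kcal/mol, is higher than that for the methyl member, 6.1 kcal/mol. Now the gap. The blind forecast of 1.8 kcal/mol for the gap by which the hydrogen member would lie below the other, both barriers taken in electronic energy above the separated molecules at ωB97M-V/def2-TZVP//B3LYP-D3(BJ)/def2-SVP in the gas phase, came out 3.1 kcal/mol too large. In the calculation, the barrier in electronic energy above the separated molecules at ωB97M-V/def2-TZVP//B3LYP-D3(BJ)/def2-SVP in the gas phase of the methyl member lies 1.3 kcal/mol below that of the hydrogen member.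

Now the transition states. By bond order is meant the Wiberg bond order in the IAO basis, by charge the IAO charge, at B3LYP-D3(BJ)/def2-SVP. The group sits on C5. The bonds to ask about then are C5-C3 and its partner S1-C7. How far has each come in the hydrogen member? At the transition state of the hydrogen member, S1-C7 and C5-C3 are about equally far along. How evenly do the two bonds change across the pair? The synchronicity at the transition state of the hydrogen member, 0.98, is larger than that at the transition state of the methyl member, 0.85. And where does each saddle point sit on the path? The transition state is early in both members.

Next, the enal carbons and the bond progress. The two members are about the same in the mean share of their change in bond order that the two forming bonds have made, the charge on C3 and the charge on C7, all at the transition state.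

Then the ends of the three-atom chain. C5 carries the new group, and S1 is the other end. The charge on C5 at the transition state of the methyl member, 0.17 e, is more positive than that at the transition state of the hydrogen member, -0.01 e. At the sulfur end, the charge on S1 at the transition state of the methyl member, 0.03 e, is more positive than that at the transition state of the hydrogen member, 0.00 e.

The step ends at the ring `CC1(C)SN=C[C@H]1C=O` for the hydrogen member and at `CC1=NSC(C)(C)[C@H]1C=O` for the methyl member. The reaction energy in electronic energy between the separate, relaxed molecules of the two sides at ωB97M-V/def2-TZVP//B3LYP-D3(BJ)/def2-SVP in the gas phase for the methyl member, -45.4 kcal/mol, is higher than that for the hydrogen member, -47.6 kcal/mol.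

Back to the barriers for a second pair of numbers: the barrier in electronic energy above the separated molecules at B3LYP-D3(BJ)/def2-SVP in the gas phase for the hydrogen member, 4.7 kcal/mol, is higher than that for the methyl member, 2.8 kcal/mol.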